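What barrier does this step have at each of two kinds of calculation, where does it stand among the steps of its class, and what allowance does a next step of that class need? The step as drawn is `NC[C:9](C[CH2:6][CH2:3][OH:8])=[O:7]>>[O:8]=[CH2:3].NC[C:9]1([OH:7])C[CH2:6]1`: the ketone carbon C9 carries O7, an aminomethyl group and a methylene group that links it to C6, while C3, at the other end of the chain, is a methylene carbon bearing the hydroxyl group of O8 and H8. A class here gathers steps in which the same bonds change; in this step a carbon-carbon bond forms, a hydrogen-oxygen bond forms, a carbon-carbon bond breaks, a hydrogen-oxygen bond breaks, a carbon-oxygen single bond becomes a double bond and a carbon-oxygen double bond becomes a single bond; its fellow members are steps that start from one molecule, from two public data sets, recomputed here. For the class it counts which bonds change and which of them share an atom, nothing else in the molecule; no member has more than 10 non-hydrogen atoms. C6 is a methylene carbon bonded to C3 on one side and to the linking methylene group on the other, two bonds from C9 along the chain. In the same step, C3-C6 breaks and C6-C9 forms, while O8-H8 breaks and O7-H8 forms. C3-O8 rises to a double bond, and C9-O7 drops to a single bond. At the saddle point the reacting atoms form a ring of six atoms: C3, C6, C9, O7, H8 and O8. C3 and O8 leave as formaldehyde. The other product has a new three-membered ring of C9, C6 and the linking methylene group, and C9 now bears a hydroxyl group of O7 and the former H8. On geometries from B3LYP-D3(BJ)/def2-SVP throughout: electronic energies in the gas phase, with barriers from the minimum at the reactant end of the path. 63.9 kcal/mol at B3LYP-D3(BJ)/def2-SVP, 67.5 kcal/mol at ωB97M-V/def2-TZVP: this step's barrier moves by +3.6 kcal/mol between the two. Eight of ten of the 178 steps of its class computed alike show a move between +1.9 kcal/mol and +7.0 kcal/mol, with a median of +4.3 kcal/mol: this step lies inside that span. For a next step computed alike expect the barrier at ωB97M-V/def2-TZVP within 2.7 kcal/mol of its barrier at B3LYP-D3(BJ)/def2-SVP plus the class's median: in the class itself that held for eight of ten or more of the steps. Taken as it is, this step's barrier at B3LYP-D3(BJ)/def2-SVP misses the one at ωB97M-V/def2-TZVP by 3.6 kcal/mol; with the median added it reads 68.2 kcal/mol and misses by 0.7 kcal/mol: within the allowance. This step belongs to the 178 steps counted.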